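Question: for the cycloaddition `Cl[C:5]([CH:8]=[CH2:1])=[CH2:4].c1csc([CH:3]=[O:9])c1>>Cl[C:5]1=[CH:8][CH2:1][O:9][C@H:3](c2cccs2)[CH2:4]1`, what does "the barrier" mean, and which numbers can carry that name?

Start with the drawn structures. The diene `[CH2:1]=[CH:8][C:5](=[CH2:4])Cl` bears a chlorine atom on C5, an inner carbon of the four-carbon chain, while its ends C1 and C4 are plain methylene groups. The aldehyde `[O:9]=[CH:3]c1cccs1` carries a thienyl ring on the carbonyl carbon C3. C4-C3 forms and C1-O9 forms, so a six-membered ring with one oxygen atom closes. C5-C8 rises to a double bond. C4-C5, C8-C1 and C3-O9 each drop to a single bond. The reacting atoms form a ring of six atoms at the transition state, which is endo.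

The forecaster reasoned that the chlorine atom does nothing to help the diene attack the carbonyl group. It thought that an aldehyde without a catalyst should be a reluctant partner, and it expected the climb to reflect this. For the energy of reaction the forecaster argued that the new sigma bonds should outweigh the lost pi bonds. It reasoned that giving up the carbonyl pi bond and the conjugation with the thienyl ring would reduce the release.

Now the convention: barriers are counted from the separated molecules; unless something else is named they are given in electronic energy, in the gas phase, at ωB97M-V/def2-TZVP//B3LYP-D3(BJ)/def2-SVP. On that footing the saddle point stands for a 25.2 kcal/mol barrier in electronic energy above the separated molecules at ωB97M-V/def2-TZVP//B3LYP-D3(BJ)/def2-SVP in the gas phase. On the height, the blind forecast of 24.0 kcal/mol for the barrier in electronic energy above the separated molecules at ωB97M-V/def2-TZVP//B3LYP-D3(BJ)/def2-SVP in the gas phase was 1.2 kcal/mol too low, which counts as a hit. The two sides of the equation are linked by a reaction energy in electronic energy between the separate, relaxed molecules of the two sides at ωB97M-V/def2-TZVP//B3LYP-D3(BJ)/def2-SVP in the gas phase that comes to -23.3 kcal/mol. The blind forecast of -20.0 kcal/mol for the reaction energy in electronic energy between the separate, relaxed molecules of the two sides at ωB97M-V/def2-TZVP//B3LYP-D3(BJ)/def2-SVP in the gas phase was 3.3 kcal/mol too high.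

Next, the kind of energy. With the vibrations included, going from electronic energy to electronic energy with zero-point energy at B3LYP-D3(BJ)/def2-SVP in the gas phase raises the barrier, counted from the separated molecules, by 1.7 kcal/mol. The enthalpy of activation is the difference in heat content between the saddle point and the starting molecules. For this step, going from electronic energy to enthalpy at B3LYP-D3(BJ)/def2-SVP in the gas phase moves the barrier, counted from the separated molecules, by 0.9 kcal/mol, which counts as about the same. As for the free energy, going from electronic energy to free energy (harmonic, 1 atm) at B3LYP-D3(BJ)/def2-SVP in the gas phase raises the barrier, counted from the separated molecules, by 15.3 kcal/mol. When the low modes are treated separately, the calculation finds a 41.2 kcal/mol barrier in free energy (low modes after Grimme, 1 atm) above the separated molecules at ωB97M-V/def2-TZVP//B3LYP-D3(BJ)/def2-SVP in the gas phase. Changing the standard state of the harmonic value leads to a 38.6 kcal/mol barrier in free energy (harmonic, 1 M) above the separated molecules at ωB97M-V/def2-TZVP//B3LYP-D3(BJ)/def2-SVP in the gas phase.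

Finally, the starting point of the count. The two partners form a complex on their way to the saddle point, and the same saddle point then means a 27.6 kcal/mol barrier in electronic energy above the complex of the two partners at ωB97M-V/def2-TZVP//B3LYP-D3(BJ)/def2-SVP in the gas phase. At the level of the geometry, counted from the complex of the two partners the barrier in electronic energy at B3LYP-D3(BJ)/def2-SVP in the gas phase is 4.4 kcal/mol higher than counted from the separated molecules. One caution: in a basis of this size each partner borrows the other's basis functions once the two are close, which lowers the complex and the transition state by a few kcal/mol against the separated molecules (basis-set superposition).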